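What happens along the path of this step, `C[C:4](C#N)=[N+:2]=[N-:7].COC[CH:9]=[S:6]>>COC[C@H:9]1[N:7]=[N:2][C@@:4](C)(C#N)[S:6]1`?

As drawn, from left to right, this step is a 1,3-dipolar cycloaddition of a diazo compound to a thiocarbonyl group.

Begin at the reactant end, with the two molecules as drawn, and take your time over the drawing, because all of the next lines can be read straight off it. In `C[C:4](C#N)=[N+:2]=[N-:7]` the carbon C4 carries a methyl group and a cyano group, and it is double-bonded to N2, which is double-bonded in turn to the terminal nitrogen N7. N2 bears the formal plus charge and N7 the formal minus charge. In `COC[CH:9]=[S:6]` the carbon C9 carries one hydrogen and a methoxymethyl group, and it is double-bonded to S6.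

Now read the right-hand side of the arrow. Two bonds form: C4-S6 and N7-C9. C4-N2 drops to a single bond. S6-C9 drops to a single bond. The product as drawn has a five-membered ring and carries no formal charges. Walk round that ring from C9 and you meet N7, N2, C4 and S6, and S6 is bonded back to C9. The drawing joins N2 and N7 by a double bond in the ring. Count neighbours as well: C4 and C9 each go from three to four, S6 and N7 each from one to two. The methyl, cyano and methoxymethyl groups stay on their carbons on both sides of the arrow.

Two conventions come next. The level is B3LYP-D3(BJ)/def2-SVP in the gas phase, the energies are given in electronic energy and a barrier is counted from the complex of the two partners, unless something else is named. Bond orders are Wiberg bond orders in the IAO basis. Along the path the bonds change in one stage.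

Keep two pairs of atoms in view from here on: C4 with S6, and N7 with C9. At 26% of the stretch of the path in which the bonds change, the electronic energy at B3LYP-D3(BJ)/def2-SVP in the gas phase is 7.0 kcal/mol above the complex of the two partners, with C4-S6 at 2.65 Å (bond order 0.14), N7-C9 at 2.39 Å (0.17).

Where does the transition state lie? The transition state is reached at 42% of the stretch of the path in which the bonds change.

How far have the two forming bonds come there, by bond order? The two forming bonds have made 31% of their change in bond order at the transition state, on average: by that measure (under 40% early, over 60% late) it is early; where it lies on the way, in per cent of the stretch, is another measure.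

How high is the barrier? The calculation finds a barrier that comes to 8.8 kcal/mol above the complex of the two partners, in electronic energy at B3LYP-D3(BJ)/def2-SVP in the gas phase. Right beside it stands a barrier that comes to 10.8 kcal/mol above the complex of the two partners, in electronic energy at ωB97M-V/def2-TZVP//B3LYP-D3(BJ)/def2-SVP in the gas phase.

Stay with C4-S6 and N7-C9 for one more point. At 98% of the stretch of the path in which the bonds change, the electronic energy at B3LYP-D3(BJ)/def2-SVP in the gas phase is 18.4 kcal/mol below the complex of the two partners, with C4-S6 at 2.02 Å (bond order 0.86), N7-C9 at 1.50 Å (0.97). At 98% of that stretch the path is not yet at its end: the energy there lies 4.9 kcal/mol above the minimum at the product end of the path. The step has a -23.3 kcal/mol reaction energy between the minima at the two ends of the path, in electronic energy at B3LYP-D3(BJ)/def2-SVP in the gas phase. With the geometries unchanged, a better level, ωB97M-V/def2-TZVP, gives this step a reaction energy of -31.0 kcal/mol.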